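Let us put the step on the board: `Br[C:4]([CH:3]=[CH2:1])=[CH2:8].CN(C)C(=O)C[CH:5]=[O:2]>>CN(C)C(=O)C[C@H:5]1[CH2:1][CH:3]=[C:4](Br)[CH2:8][O:2]1`. The forecaster thought straight away of the carbonyl and reasoned that so polarized a group should be a poor partner for the diene. It reasoned that the two new bonds would not grow in step.

The step drawn here, read from left to right, is a hetero-Diels-Alder reaction of a diene with a heterodienophile. Partner A is `[CH2:1]=[CH:3][C:4](=[CH2:8])Br`, which bears C1, C3, C4 and C8, and partner B is `CN(C)C(=O)C[CH:5]=[O:2]`, which bears O2 and C5. We read the drawing carefully before going on. C1 joins C5 and C8 joins O2, two bonds form, and a six-membered ring closes. C3-C4 rises to a double bond, while C1-C3, C4-C8 and C5-O2 each drop to a single bond. The bromine sits on C4 of partner A, and partner B carries its dimethylamide group one carbon away from C5.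

Now we follow the forecaster's thinking toward the transition state. The forecaster reasoned that the carbonyl carbon C5 would be the electrophilic end. It reasoned that C1 would be the more nucleophilic terminus because the bromine on C4 should donate weakly into the diene and enrich the end remote from it, but this premise is mistaken, since such donation enriches the nearer end, C8. The forecaster expected C1-C5 to be the shorter of the two forming bonds at the transition state and C8-O2 to stay long. The forecaster pictured the oxygen coming in only as the other end of the diene swung round.

For the height of the climb, the forecaster judged that the strong carbonyl pi bond should resist the reaction. It thought the bromine should take away some of the diene's electron richness, and it thought the amide group should activate C5 only mildly. The forecaster concluded with one figure for the barrier. The forecaster pictured a transition state near the middle of the path.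

Let us turn to the calculation and take things in the same order, beginning with the shape of the path. The path runs in one stage, and the saddle point carries a single imaginary frequency of 552i cm-1.

We start with the distances, the plainest thing to read. The carbon-carbon contact shows C1-C5 measuring 2.06 Å at the transition state; the forecast of 2.05 Å for C1-C5 turned out 0.01 Å too short, which counts as a hit. On the oxygen side we find C8-O2 measuring 2.02 Å; the forecast of 2.35 Å for C8-O2 turned out 0.33 Å too long. For scale, the optimised product has C1-C5 measuring 1.53 Å at the product end of the path and C8-O2 measuring 1.41 Å.

How far have the bonds come? Bond orders are Wiberg bond orders in the IAO basis and charges are IAO charges, at B3LYP-D3(BJ)/def2-SVP. The saddle point carries a bond order of 0.46 for C1-C5 at the transition state and a bond order of 0.37 for C8-O2. C1-C5 has made 46% of its change in bond order, and C8-O2 has made 37% of its change in bond order. On average the two forming bonds stand at 42% of their change in bond order. The blind forecast that the transition state would be central holds: the saddle point is central.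

While we are at this geometry, we can ask about the flow of charge between the partners. Partner A has given up 0.19 e of charge at the transition state, and partner B has taken up 0.19 e of charge at the transition state.

That leaves the energies, so we clear a corner of the board for them. Unless something else is named, an energy here is an electronic energy at ωB97M-V/def2-TZVP on geometries from B3LYP-D3(BJ)/def2-SVP in the gas phase and a barrier is counted from the separated molecules. The transition state computed for this step is the exo one. Across the whole step, the calculation arrives at a reaction energy of -29.5 kcal/mol between the separate, relaxed molecules of the two sides, in electronic energy at ωB97M-V/def2-TZVP//B3LYP-D3(BJ)/def2-SVP in the gas phase. For the climb, we begin with what each partner pays. The electronic distortion energy of partner B at B3LYP-D3(BJ)/def2-SVP in the gas phase, 13.5 kcal/mol, is smaller than that of partner A, 26.4 kcal/mol. The 26.4 kcal/mol of electronic energy to distort partner A, the 13.5 kcal/mol of electronic energy to distort partner B and the electronic interaction energy of -17.8 kcal/mol between them add up to the barrier of 22.1 kcal/mol in electronic energy above the separated molecules at B3LYP-D3(BJ)/def2-SVP in the gas phase. The climb then comes out as a 27.8 kcal/mol barrier above the separated molecules, in electronic energy at ωB97M-V/def2-TZVP//B3LYP-D3(BJ)/def2-SVP in the gas phase; the blind forecast of 27.0 kcal/mol for the barrier in electronic energy above the separated molecules at ωB97M-V/def2-TZVP//B3LYP-D3(BJ)/def2-SVP in the gas phase turned out 0.8 kcal/mol too low, which counts as a hit.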